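In the reaction `COC(=O)[C:9]1=[C:1](C(F)(F)F)[C@H:11]2[C:3](=O)[O:10][C@@H:6]1[C:2](Cl)=[CH:8]2>>O=[C:3]=[O:10].COC(=O)[c:9]1[cH:6][c:2](Cl)[cH:8][cH:11][c:1]1C(F)(F)F`, the reacting atoms C11 and C6 each carry one hydrogen and are the two bridgeheads of the reactant. The step drawn here, read from left to right, is a retro-Diels-Alder loss of carbon dioxide from the bicyclic adduct of a 2-pyrone and an alkyne. Next to C11 stand C1, which bears the trifluoromethyl group, and C8, which bears a hydrogen. Next to C6 stand C9, which bears the methyl ester, and C2, which bears chlorine. C3 carries a carbonyl oxygen and is also bonded to O10, and these two atoms make up the third bridge between C11 and C6. The other two bridges are the double bonds C1-C9 and C8-C2. The product side holds two molecules. One is carbon dioxide, `O=[C:3]=[O:10]`, made of C3, O10 and the carbonyl oxygen of the reactant; C3 in that molecule is bonded to oxygen alone. The other is a methyl benzoate, `COC(=O)[c:9]1[cH:6][c:2](Cl)[cH:8][cH:11][c:1]1C(F)(F)F`, whose benzene ring consists of C9, C6, C2, C8, C11 and C1, with the trifluoromethyl group ortho to the ester and the chlorine para to the trifluoromethyl group. Two bonds break: C11-C3 and C6-O10. No bond joins atoms that were apart in the reactant. O10-C3 rises to a double bond. C11-C8, C11-C1, C2-C6 and C6-C9, single in the reactant, gain double-bond character in the new ring. C8-C2 and C1-C9, double in the reactant, are ring bonds of the benzene ring in the product. A reaction energy is the difference between the separate, relaxed molecules of the two sides; the geometries come from B3LYP-D3(BJ)/def2-SVP and stay the same at both levels; all energies are electronic energies in the gas phase. For this step the calculation gives a reaction energy of -48.0 kcal/mol at B3LYP-D3(BJ)/def2-SVP and of -45.5 kcal/mol at ωB97M-V/def2-TZVP; the shift is +2.5 kcal/mol. Within the class, over 367 counted steps, the shift has its median at +3.6 kcal/mol; +3.0 kcal/mol to +4.4 kcal/mol holds eight of ten; this step is among those counted and lies under that span. For a further step in this class, its reaction energy at B3LYP-D3(BJ)/def2-SVP plus 3.6 kcal/mol stands for the one at ωB97M-V/def2-TZVP, give or take 0.8 kcal/mol, that span's farthest reach from its median; what the margin covers is the shift's spread among the counted steps, not the error of either level. Applied to this step, the rule turns -48.0 kcal/mol into -44.4 kcal/mol (plus 3.6 kcal/mol); the value computed at ωB97M-V/def2-TZVP is -45.5 kcal/mol, 1.1 kcal/mol away, outside the margin.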